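Notes on one saddle point, beginning with the drawing: `COC(=O)[C:3]1=[CH:2][CH:5]=[CH:4]C1.c1coc([CH:8]=[O:9])n1>>COC(=O)[C@:3]12C[C@H:4]([CH:5]=[CH:2]1)[C@@H:8](c1ncco1)[O:9]2`. C3 carries the methyl ester group and sits in a five-membered ring. C4, the other reacting carbon of that ring, carries one hydrogen, and the ring's methylene carbon is joined to both of them. On the other path round the ring, C2 and C5 stand between them, with one hydrogen each. On the partner, C8 is an aldehyde carbon with one hydrogen, bonded to the oxazole ring at the ring carbon between its oxygen and its nitrogen. O9 is the aldehyde oxygen. The step drawn here, read from left to right, is a hetero-Diels-Alder reaction of a diene with a heterodienophile. Two bonds form, C4-C8 and C3-O9. C8-O9 drops to a single bond, C2-C3 and C4-C5 drop to single bonds, and C5-C2 rises to a double bond. In the product C3 and C4 are bridgeheads, spanned by the methylene carbon, by C2 and C5, and by O9 and C8.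

The saddle point and the minima on both sides were optimised at B3LYP-D3(BJ)/def2-SVP in the gas phase; each other level here is a single point on those geometries. At that saddle point the reacting atoms form a ring of six atoms. It is the exo form, s-trans at the ester group: the carbonyl oxygen lies on the side of its bond to C3 away from the double bond C2-C3. Unless something else is named, an energy here is an electronic energy at B3LYP-D3(BJ)/def2-SVP in the gas phase and a barrier is counted from the separated molecules. What does each other level do to the barrier on these structures? How high is the barrier at each of them? And which sign does the reaction energy carry at each?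

Shifts to begin with. Take the level whose name is the geometry's own minus its suffix. From B3LYP-D3(BJ)/def2-SVP to B3LYP/def2-SVP//B3LYP-D3(BJ)/def2-SVP the barrier, counted from the separated molecules, rises by 7.9 kcal/mol; both barriers are in electronic energy in the gas phase. Next comes another functional name with another basis set. From B3LYP-D3(BJ)/def2-SVP to PBE0-D3(BJ)/def2-TZVP//B3LYP-D3(BJ)/def2-SVP the barrier, counted from the separated molecules, moves by 0.4 kcal/mol: the two values count as about the same; both barriers are in electronic energy in the gas phase. Then a third functional name, in two basis sets, one after the other. From B3LYP-D3(BJ)/def2-SVP to ωB97X-D/6-311+G(d,p)//B3LYP-D3(BJ)/def2-SVP the barrier, counted from the separated molecules, rises by 3.4 kcal/mol; both barriers are in electronic energy in the gas phase. From B3LYP-D3(BJ)/def2-SVP to ωB97X-D/def2-TZVP//B3LYP-D3(BJ)/def2-SVP the barrier, counted from the separated molecules, rises by 5.2 kcal/mol; both barriers are in electronic energy in the gas phase.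

Now the barriers themselves, levels in the same order. The geometry's own level puts the saddle point at a barrier of 18.7 kcal/mol at B3LYP-D3(BJ)/def2-SVP in the gas phase, in electronic energy, above the separated molecules. With the suffix gone, the calculation has a barrier of 26.6 kcal/mol at B3LYP/def2-SVP//B3LYP-D3(BJ)/def2-SVP in the gas phase, in electronic energy, above the separated molecules. The second functional name comes with a barrier of 18.3 kcal/mol at PBE0-D3(BJ)/def2-TZVP//B3LYP-D3(BJ)/def2-SVP in the gas phase, in electronic energy, above the separated molecules. For the third name, the first basis set brings a barrier of 22.1 kcal/mol at ωB97X-D/6-311+G(d,p)//B3LYP-D3(BJ)/def2-SVP in the gas phase, in electronic energy, above the separated molecules. The second basis set brings a barrier of 23.9 kcal/mol at ωB97X-D/def2-TZVP//B3LYP-D3(BJ)/def2-SVP in the gas phase, in electronic energy, above the separated molecules.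

Now the two sides of the step, same five levels, same order. The geometry's own level computes a -2.6 kcal/mol reaction energy at B3LYP-D3(BJ)/def2-SVP in the gas phase, in electronic energy, between the separate, relaxed molecules of the two sides. Next stands a 4.9 kcal/mol reaction energy at B3LYP/def2-SVP//B3LYP-D3(BJ)/def2-SVP in the gas phase, in electronic energy, between the separate, relaxed molecules of the two sides. Then comes a -6.6 kcal/mol reaction energy at PBE0-D3(BJ)/def2-TZVP//B3LYP-D3(BJ)/def2-SVP in the gas phase, in electronic energy, between the separate, relaxed molecules of the two sides. After that comes a -4.8 kcal/mol reaction energy at ωB97X-D/6-311+G(d,p)//B3LYP-D3(BJ)/def2-SVP in the gas phase, in electronic energy, between the separate, relaxed molecules of the two sides, and the row closes with a -3.5 kcal/mol reaction energy at ωB97X-D/def2-TZVP//B3LYP-D3(BJ)/def2-SVP in the gas phase, in electronic energy, between the separate, relaxed molecules of the two sides.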